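`C=C/[CH:1]=[N+:8](\C)[CH2-:5].CC[C:3]#[C:9]C`

We start with a ring of five atoms on the board, C1, N8, C5, C3 and C9, and we write out the whole step around it: `C=C/[CH:1]=[N+:8](\C)[CH2-:5].CC[C:3]#[C:9]C>>C=C[C@@H:1]1[N:8](C)[CH2:5][C:3](CC)=[C:9]1C`. The step drawn here, read from left to right, is a 1,3-dipolar cycloaddition of an azomethine ylide to an alkyne.

Let us read the left partner, `C=C/[CH:1]=[N+:8](/[CH2-:5])C`, atom by atom. C1 is a carbon with one hydrogen; it carries the vinyl group and is doubly bonded to N8. N8 carries a methyl group and a formal plus charge. C5 is a methylene end with a formal minus charge, singly bonded to N8. So the chain C1, N8, C5 has three atoms, and its two ends are C1 and C5. The other partner, `C[C:9]#[C:3]CC`, has C3 and C9 joined by a triple bond, with an ethyl group on C3 and a methyl group on C9. In the drawn product, `C=C[C@H:1]1[C:9](C)=[C:3](CC)[CH2:5][N:8]1C`, the formal charges are gone and the five atoms stand in one ring. Two bonds form: C1-C9 and C5-C3. C1-N8 drops to a single bond, and C9-C3 is a double bond in the ring. The vinyl group stays outside the ring on C1, the methyl group stays on N8, and C5 is now a ring methylene between N8 and C3.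

We want to walk this from the left of the arrow to the right, so let us agree on our terms. For the walk, energies are given in electronic energy at B3LYP-D3(BJ)/def2-SVP in the gas phase and a barrier is counted from the complex of the two partners, unless something else is named. For the bonds, bond orders are Wiberg bond orders in the IAO basis and charges are IAO charges.

Our eyes go to the pairs C1 and C9, and C5 and C3. In the calculation, the point at 1% of the stretch of the path in which the bonds change has an electronic energy at B3LYP-D3(BJ)/def2-SVP in the gas phase of 3.7 kcal/mol above the complex of the two partners, with 2.90 Å for C1-C9 (bond order 0.04), 2.77 Å for C5-C3 (0.06).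

How high is the barrier on this path? The calculation gives a 7.0 kcal/mol barrier at B3LYP-D3(BJ)/def2-SVP in the gas phase, in electronic energy, above the complex of the two partners, beside a 7.7 kcal/mol barrier at ωB97M-V/def2-TZVP//B3LYP-D3(BJ)/def2-SVP in the gas phase, in electronic energy, above the complex of the two partners. Where does the transition state lie? The transition state is reached at 31% of the stretch of the path in which the bonds change. How far have the bond changes come there? Judged by how far the bond changes have come at the transition state, 22% on average (under 40% early, over 60% late), the transition state is early; the per cent of the stretch says where it lies on the way, which is another measure. The path runs in one stage.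

Back on the board, we mark C1-C9 and C5-C3 once again. The point at 50% of the stretch of the path in which the bonds change has an electronic energy at B3LYP-D3(BJ)/def2-SVP in the gas phase of 1.9 kcal/mol above the complex of the two partners, with 2.37 Å for C1-C9 (bond order 0.38), 2.02 Å for C5-C3 (0.56). At 50% of that stretch the path is not yet at its end: the energy there lies 66.9 kcal/mol above the minimum at the product end of the path. For the step we have a reaction energy of -65.0 kcal/mol at B3LYP-D3(BJ)/def2-SVP in the gas phase, in electronic energy, between the minima at the two ends of the path.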